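`CC[C:4]#[N+:7][O-:6].C[C:2](C(F)(F)F)=[O:9]`

Start with the ring of reacting atoms at the saddle point, five of them: C4, N7, O6, C2 and O9. Where do they come from? Read them off the reaction as drawn: `CC[C:4]#[N+:7][O-:6].C[C:2](C(F)(F)F)=[O:9]>>CC[C:4]1=[N:7][O:6][C@@:2](C)(C(F)(F)F)[O:9]1`. On the left, C4 carries the ethyl group and is triply bonded to N7, which bears the positive charge, and N7 is joined to O6, which bears the negative charge. In the other molecule, C2 carries a methyl group and a trifluoromethyl group and is double-bonded to O9. What must change? Two new bonds appear: C4-O9 forms and O6-C2 forms. O9-C2 drops to a single bond, and C4-N7 goes from triple to double as drawn. The step drawn here, read from left to right, is a 1,3-dipolar cycloaddition of a nitrile oxide to a carbonyl group.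

The saddle point and the minima on both sides were optimised at B3LYP-D3(BJ)/def2-SVP, and every other level you meet today is a single point on those geometries. The setting, unless another is named: electronic energy, B3LYP-D3(BJ)/def2-SVP, the gas phase, with a barrier measured from the separated molecules. What stays open? How far does each other level shift the barrier, and in which direction? What barrier does each level give, and where does the reaction energy come out?

Take the shifts one at a time, beginning from the level of the geometry. In electronic energy in the gas phase, the change from B3LYP-D3(BJ)/def2-SVP to B3LYP/6-31G(d)//B3LYP-D3(BJ)/def2-SVP raises the barrier, counted from the separated molecules, by 5.0 kcal/mol. Now the second single point. In electronic energy in the gas phase, the change from B3LYP-D3(BJ)/def2-SVP to M06-2X/6-311+G(d,p)//B3LYP-D3(BJ)/def2-SVP raises the barrier, counted from the separated molecules, by 3.3 kcal/mol. What about the third? In electronic energy in the gas phase, the change from B3LYP-D3(BJ)/def2-SVP to PBE0-D3(BJ)/def2-TZVP//B3LYP-D3(BJ)/def2-SVP raises the barrier, counted from the separated molecules, by 3.5 kcal/mol. And the fourth, the last of the series? In electronic energy in the gas phase, the change from B3LYP-D3(BJ)/def2-SVP to ωB97X-D/def2-TZVP//B3LYP-D3(BJ)/def2-SVP raises the barrier, counted from the separated molecules, by 7.0 kcal/mol.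

Now you can ask: how high is the barrier at each level? Keeping the structures of the saddle point and of the minima on both sides as B3LYP-D3(BJ)/def2-SVP gave them, the barrier in electronic energy above the separated molecules in the gas phase is 3.8 kcal/mol at B3LYP-D3(BJ)/def2-SVP, 8.8 kcal/mol at B3LYP/6-31G(d), 7.1 kcal/mol at M06-2X/6-311+G(d,p), 7.3 kcal/mol at PBE0-D3(BJ)/def2-TZVP and 10.8 kcal/mol at ωB97X-D/def2-TZVP.

Turn now to the two ends of the step: the separate molecules on the left, the product on the right. What energy lies between them? The calculation gives a -38.0 kcal/mol reaction energy in electronic energy between the separate, relaxed molecules of the two sides at B3LYP-D3(BJ)/def2-SVP in the gas phase. The first single point brings a -35.7 kcal/mol reaction energy in electronic energy between the separate, relaxed molecules of the two sides at B3LYP/6-31G(d)//B3LYP-D3(BJ)/def2-SVP in the gas phase. The second yields a -43.5 kcal/mol reaction energy in electronic energy between the separate, relaxed molecules of the two sides at M06-2X/6-311+G(d,p)//B3LYP-D3(BJ)/def2-SVP in the gas phase. The third gives a -40.2 kcal/mol reaction energy in electronic energy between the separate, relaxed molecules of the two sides at PBE0-D3(BJ)/def2-TZVP//B3LYP-D3(BJ)/def2-SVP in the gas phase. The fourth ends the series with a -37.9 kcal/mol reaction energy in electronic energy between the separate, relaxed molecules of the two sides at ωB97X-D/def2-TZVP//B3LYP-D3(BJ)/def2-SVP in the gas phase.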